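Look at this step with me, class: `COCCOc1ccc(cc1)-c1nc2ccc(OCc3ccccc3)nn2[c:9]1[Cl:1].C[S-:8]>>n12[c:9](c(nc1ccc(n2)OCc1ccccc1)-c1ccc(cc1)OCCOC)[S:8]C.[Cl-:1]`

In kind, the step is an attack by an anionic nucleophile on a halogen-bearing aromatic carbon.

What would a forecaster think at once, with only these structures in hand? The forecaster judged the chlorine-bearing carbon C9 to be a poorly activated site. It reasoned that C9 was the electron-rich carbon of the fused imidazole ring, the position that normally reacts with electrophiles. It thought addition there would push charge mainly onto the neighbouring aryl-bearing carbon. That charge should reach the ring nitrogen and the electron-poor pyridazine ring only in part. The forecaster thought the inductive pull of the bridgehead nitrogen and the chlorine should help somewhat. It expected the alkoxyaryl group to donate electrons and to offer little stabilization.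

And the nucleophile? The forecaster judged methanethiolate in the gas phase to be a soft, fairly stabilized anion, much less aggressive than an alkoxide. It reasoned that the two partners, once gathered, would have to give up part of their electrostatic attraction to reach the saddle point. It assumed that entropy would change little over that climb. The forecaster concluded that these points together should fix the height of the barrier, and it put a figure on it.

You can read two changes off the drawing: C9-S8 forms and C9-Cl1 breaks. What should those two bonds look like at the transition state? The forecaster reasoned that chloride was a good leaving group and that the ring could not hold the charge well. It therefore expected C9-Cl1 to stretch along with the bonding of sulfur. It expected C9-S8 to be only moderately longer than in the product.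

Now we turn to the calculation. Barriers start from the two partners' complex, as gas-phase free energy (1 atm, 298 K, low modes after Grimme). Both energies and geometries were taken from a neural network potential named OrbMol v2.

How high is the climb? The step costs an 11.0 kcal/mol barrier. The blind guess of 25.0 kcal/mol for the barrier ended up 14.0 kcal/mol too high. Just one starting arrangement and conformer of the partners was followed.

And the two sides of the step? Here the calculation yields a -39.3 kcal/mol reaction energy, from the first minimum to the last, where the products lie together as one complex.

What of the bonds themselves? GFN2-xTB gave both the charges and the Wiberg bond orders. The saddle point shows a C9-S8 bond order of 0.48 in the transition structure beside a C9-Cl1 bond order of 0.86. The substrate has taken up electron density at the transition state, and the methanethiolate has given up electron density at the saddle point.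

Take the bond to sulfur. The optimised structures have C9-S8 measuring 1.74 Å at the path's product end and C9-S8 at 2.24 Å in the transition structure. The forecast of 2.15 Å for C9-S8 lay 0.09 Å too short.

Now the bond to chlorine. In the computed structures you find a C9-Cl1 length of 1.70 Å at the path's reactant end and C9-Cl1 at 1.82 Å in the transition structure. The guess of 2.15 Å for C9-Cl1 was 0.33 Å too long. The potential imitates ωB97M-V with def2-TZVPD. To match DFT on steps of this kind, the energy of the saddle point was lowered by three tenths of a kcal/mol.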